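What barrier does the step `CO[B:5](OC)[C@@H:4]1[CH:8]=[CH:6][C:9](C2CC2)=[CH:7]1>>CO[B:5](OC)[C@H:8]1[CH:4]=[CH:7][C:9](C2CC2)=[CH:6]1` have in two kinds of calculation, where does it stand in its class, and what is to be allowed for on a next step of that class? In the reactant `CO[B:5](OC)[C@@H:4]1[CH:8]=[CH:6][C:9](C2CC2)=[CH:7]1`, C4 is the one saturated ring carbon: it carries one hydrogen and the dimethoxyboryl group, bound through B5, and its ring neighbours are C7 and C8. C7 and C8 each bear one hydrogen, and each belongs to a ring double bond, C7 to C9 and C8 to C6. C9 bears the cyclopropyl group and stands two ring bonds from C4, by way of C7, and two ring bonds from C8, by way of C6. The step drawn here, read from left to right, is a [1,5]-sigmatropic shift of a boryl group around a cyclopentadiene ring. The two sides of this step are mirror images of one molecule, which a drawing without stereo marks does not show: the step is degenerate. B5-C4 breaks and B5-C8 forms. In the ring, C4-C7 and C6-C9 each rise to a double bond, while C8-C6 and C9-C7 each drop to a single bond. In the product `CO[B:5](OC)[C@H:8]1[CH:4]=[CH:7][C:9](C2CC2)=[CH:6]1`, C8 is the saturated ring carbon and bears the dimethoxyboryl group and one hydrogen, and C4 bears one hydrogen alone. Barriers from the reactant at its lowest located minimum, in electronic energy, in the gas phase, on geometries optimised at B3LYP-D3(BJ)/def2-SVP. 14.6 kcal/mol at B3LYP-D3(BJ)/def2-SVP, 16.3 kcal/mol at B3LYP-D3(BJ)/def2-TZVP: this step's barrier moves by +1.7 kcal/mol between the two. Its class, 61 steps computed alike, has a median of +0.7 kcal/mol for that change, with eight of ten from +0.3 kcal/mol to +1.1 kcal/mol: this step lies over the upper end of that span. An estimate for a next step of the class computed alike: its barrier at B3LYP-D3(BJ)/def2-SVP and the class's median on top, 0.4 kcal/mol either way, for the barrier at B3LYP-D3(BJ)/def2-TZVP; eight of ten or more of the counted steps bear that out. 1.7 kcal/mol is this step's miss with nothing added, 1.0 kcal/mol its miss with the median added (14.6 kcal/mol gives 15.3 kcal/mol, against 16.3 kcal/mol at B3LYP-D3(BJ)/def2-TZVP); the second is outside the allowance. This step belongs to the 61 steps counted.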